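Take a look at what sits at the reacting atoms in `C[C@@H:2]([CH:3]=[CH2:8])[S:7][C:9]#[N:6]>>C/[CH:2]=[CH:3]\[CH2:8][N:6]=[C:9]=[S:7]`. On the left, C2 carries a methyl group, a hydrogen and the sulfur S7, and it is a stereocentre as drawn. Bonded to C2 is C3, which bears one hydrogen and is double-bonded to the terminal methylene carbon C8. S7 carries the cyano group, with C9 triple-bonded to N6. As drawn, from left to right, this step is a [3,3]-sigmatropic rearrangement of an allylic cyanate or thiocyanate to an isocyanate or isothiocyanate.

Which bonds are at stake? One bond forms and one breaks: N6-C8 is the new bond, and S7-C2 breaks. Trace the two branches that start at C2, one through S7 and C9 to N6, the other through C3 to C8. N6 and C8 are their ends, so these are the two atoms that must join. At the saddle point, C2, C3, C8, N6, C9 and S7 form a ring of six atoms.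

What about the four bonds in between? On the carbon branch, C2-C3 rises to a double bond and C3-C8 drops to a single bond. On the other branch, N6-C9 drops from a triple to a double bond and C9-S7 rises to a double bond.

What do you have on the right? C8 is now a methylene carbon bearing N6, and N6, C9 and S7 make up the isothiocyanate group. C2 now bears the methyl group, a hydrogen and the double bond to C3, with no sulfur on it. The stereocentre is gone, and the alkene is drawn with the methyl group and C8 cis across C2-C3.

Geometries from B3LYP-D3(BJ)/def2-SVP; on them electronic energies in the gas phase, barriers from the reactant at its lowest located minimum. This step's barrier is 25.7 kcal/mol at M06-2X/def2-TZVP and 26.5 kcal/mol at ωB97M-V/def2-TZVP: it moves by +0.8 kcal/mol. The 165 steps of its class computed alike show -2.2 kcal/mol in the median for that change, eight of ten between -2.8 kcal/mol and -1.1 kcal/mol: this step lies over the upper end of that span. The barrier at M06-2X/def2-TZVP with the class's median added came within 1.1 kcal/mol of the barrier at ωB97M-V/def2-TZVP in eight of ten or more of these steps: allow for as much on a next step of the class. On this step itself 25.7 kcal/mol with the median added gives 23.5 kcal/mol, 3.0 kcal/mol from the 26.5 kcal/mol at ωB97M-V/def2-TZVP: outside that allowance.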